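The diene `[CH2:1]=[CH:7]/[CH:6]=[CH:4]/C1CC1` carries a cyclopropyl group on C4, and the aldehyde `[O:2]=[CH:3]C(F)F` carries a difluoromethyl group on C3. Drawn in full, the reaction is `C1CC1/[CH:4]=[CH:6]/[CH:7]=[CH2:1].FC(F)[CH:3]=[O:2]>>FC(F)[C@@H:3]1[C@H:4](C2CC2)[CH:6]=[CH:7][CH2:1][O:2]1`. C4-C3 forms between the two substituted carbons, and C1-O2 forms at the other end of the diene. The product holds a six-membered ring with one oxygen. The comparison partner is the hydrogen member, with the diene `[CH2:4]=[CH:6][CH:7]=[CH2:1]`, a hydrogen in place of the cyclopropyl group and the same aldehyde. The one change stands on C4, an atom of a forming bond, and C3 at the other end of that bond bears the difluoromethyl group.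

From these structures the forecaster reasoned that the cyclopropyl group would act as a mild donor through its ring bonds and would help the reaction. It reasoned that a donor on C4 would enlarge the orbital coefficient mainly at C1. That terminus would bond to oxygen, and the electronic help at C4-C3 should stay slight. The forecaster thought that the substituent on C4 would meet the difluoromethyl group on C3 as C4-C3 formed. The forecaster judged that a group in that position would cost more in close contact than it returned in donation. The forecaster expected the hydrogen member to have the lower barrier, and it guessed a definite gap between the two members.

Now the barriers. Unless something else is named, an energy here is an electronic energy at ωB97M-V/def2-TZVP on geometries from B3LYP-D3(BJ)/def2-SVP in the gas phase and a barrier is counted from the separated molecules. The blind forecast that the hydrogen member would have the lower barrier holds: the barrier in electronic energy above the separated molecules at ωB97M-V/def2-TZVP//B3LYP-D3(BJ)/def2-SVP in the gas phase for the cyclopropyl member, 20.8 kcal/mol, is higher than that for the hydrogen member, 19.5 kcal/mol. In the calculation, the barrier in electronic energy above the separated molecules at ωB97M-V/def2-TZVP//B3LYP-D3(BJ)/def2-SVP in the gas phase of the cyclopropyl member lies 1.3 kcal/mol above that of the hydrogen member. The blind forecast of 1.5 kcal/mol for the gap by which the hydrogen member would lie below the other, both barriers taken in electronic energy above the separated molecules at ωB97M-V/def2-TZVP//B3LYP-D3(BJ)/def2-SVP in the gas phase, came out 0.2 kcal/mol too large, which counts as a hit.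

For the bond at the changed atom, the cyclopropyl member shows C4-C3 measuring 2.06 Å at the transition state of the cyclopropyl member, and the hydrogen member shows C4-C3 measuring 2.03 Å at the transition state of the hydrogen member. The other forming bond is C1-O2. C1-O2 at the transition state of the hydrogen member, 2.10 Å, is longer than that bond at the transition state of the cyclopropyl member, 2.03 Å. Bond orders are Wiberg bond orders in the IAO basis, at B3LYP-D3(BJ)/def2-SVP. As for the progress of the two forming bonds, the mean share of their change in bond order that the two forming bonds have made at the transition state of the hydrogen member, 39%, and that at the transition state of the cyclopropyl member, 41%, are about the same. On how evenly the two bonds change, the synchronicity at the transition state of the hydrogen member, 0.82, is smaller than that at the transition state of the cyclopropyl member, 0.89. The transition state of the cyclopropyl member is central, and the transition state of the hydrogen member is early. At the end of the step, the calculation finds that the reaction energy in electronic energy between the separate, relaxed molecules of the two sides at ωB97M-V/def2-TZVP//B3LYP-D3(BJ)/def2-SVP in the gas phase for the hydrogen member, -33.9 kcal/mol, is lower than that for the cyclopropyl member, -28.9 kcal/mol.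

Does the C1-O2 distance at the transition state go along with the barrier in this pair?

In this pair the lower barrier in electronic energy above the separated molecules at ωB97M-V/def2-TZVP//B3LYP-D3(BJ)/def2-SVP in the gas phase goes with the longer C1-O2 distance at the transition state.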